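The starting structure `C[C:8]1(C)[C:6](=O)[O:9][C@@H:7]1C1OCCO1` is a lactone built on a four-membered ring, and a second ring, five-membered with two oxygen atoms, hangs on it as a substituent. Going round the small ring from the carbonyl carbon, the atoms are C6, O9, C7 and C8. C6 bears the carbonyl oxygen and is bonded to C8 and O9. O9 is the ring oxygen, and it links C6 to C7. C7 carries one hydrogen and the acetal carbon of the five-membered ring. C8 carries two methyl groups and no hydrogen, and it is joined to both C6 and C7. All four reacting atoms belong to the small ring, and the methyl groups and the acetal carbon lie outside it.

Two ways of cutting this ring start from that structure, and each breaks two ring bonds that stand opposite each other. The loss of carbon dioxide is written `C[C:8]1(C)[C:6](=O)[O:9][C@@H:7]1C1OCCO1>>C[C:8](C)=[CH:7]C1OCCO1.O=[C:6]=[O:9]`. On this path C8-C6 and C7-O9 break, C8-C7 rises to a double bond, and O9-C6 gains double-bond character. The fragments are the alkene `CC(C)=CC1OCCO1` and carbon dioxide, `O=C=O`. The loss of a ketene is written `C[C:8]1(C)[C:6](=O)[O:9][C@H:7]1C1OCCO1>>C[C:8](C)=[C:6]=O.C1COC([CH:7]=[O:9])O1`. The lactone is drawn here as the mirror image of the one above, but either enantiomer can take either path. On this path C8-C7 and O9-C6 break, while C8-C6 and C7-O9 each rise to a double bond. The fragments are the ketene `C[C:8](C)=[C:6]=O` and the aldehyde `O=CC1OCCO1`. The pair of bonds that breaks on one path is the pair that gains bond order on the other, and the carbonyl oxygen stays on C6 along both.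

The forecaster reasoned that carbon dioxide would be an outstandingly stable fragment to release. It reasoned that the two methyl groups on C8 would support the developing double bond and any positive character at that carbon. A ketene was thought to be a much poorer departing fragment. The forecaster argued that the breaking bonds of the ketene path would be less complementary in their polarity. It argued that positive charge at C7 on that path would sit next to a withdrawing acetal carbon and, mistakenly, that the charge would find no donor, when in fact C7 keeps its bond to O9, a lone-pair donor. The forecaster expected that the loss of carbon dioxide path would have the lower barrier and judged how wide the gap should be.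

Unless something else is named, an energy here is an electronic energy at ωB97M-V/def2-TZVP on geometries from B3LYP-D3(BJ)/def2-SVP in the gas phase, and a barrier is counted from the reactant at its lowest located minimum. The blind forecast that the loss of carbon dioxide path would have the lower barrier holds: the barrier in electronic energy above the reactant at its lowest located minimum at ωB97M-V/def2-TZVP//B3LYP-D3(BJ)/def2-SVP in the gas phase on the loss of carbon dioxide path, 44.0 kcal/mol, is lower than that on the loss of a ketene path, 63.0 kcal/mol. As to the size, the blind forecast of 10.0 kcal/mol for the gap by which the loss of carbon dioxide path would lie below the other, both barriers taken in electronic energy above the reactant at its lowest located minimum at ωB97M-V/def2-TZVP//B3LYP-D3(BJ)/def2-SVP in the gas phase, came out 9.0 kcal/mol too small.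

Each path can now be followed to its transition state. By bond order is meant the Wiberg bond order in the IAO basis, at B3LYP-D3(BJ)/def2-SVP. The breaking bonds are the ones to look at. The optimised structure for the departure of carbon dioxide shows 1.80 Å for C8-C6 and 2.14 Å for C7-O9 at the transition state of the loss of carbon dioxide path. C8-C6 has covered 42% of the way to its product bond order, and C7-O9 has covered 78% of the way to its product bond order. C7-O9 is further along than C8-C6 at the transition state of the loss of carbon dioxide path. The same questions apply to the opposite pair of ring bonds, C8-C7 and O9-C6. The optimised structure for the departure of the ketene shows 2.12 Å for C8-C7 and 2.02 Å for O9-C6 at the transition state of the loss of a ketene path. C8-C7 has covered 63% of the way to its product bond order, and O9-C6 has covered 74% of the way to its product bond order. The transition state is late in both paths.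

Side by side, the barrier in electronic energy above the reactant at its lowest located minimum at ωB97M-V/def2-TZVP//B3LYP-D3(BJ)/def2-SVP in the gas phase of the loss of carbon dioxide path lies 19.0 kcal/mol below that of the loss of a ketene path. The loss of carbon dioxide path is favoured over the loss of a ketene path, of the paths computed. Beyond the saddle points lie the separated fragments, and here the reaction energy in electronic energy between the separate, relaxed molecules of the two sides at ωB97M-V/def2-TZVP//B3LYP-D3(BJ)/def2-SVP in the gas phase on the loss of a ketene path, 40.3 kcal/mol, is higher than that on the loss of carbon dioxide path, -7.2 kcal/mol. For the method behind the geometries, the barrier in electronic energy above the reactant at its lowest located minimum at B3LYP-D3(BJ)/def2-SVP in the gas phase on the loss of a ketene path, 59.9 kcal/mol, is higher than that on the loss of carbon dioxide path, 38.9 kcal/mol.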